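`C=C[C:2](N)([C-:3]=[NH2+:9])[C:7](=C)O`

Two bonds carry this rearrangement: C3-C7 forms and C7-C2 breaks. In the reactant `C=C[C:2](N)([C-:3]=[NH2+:9])[C:7](=C)O` the carbon C2 holds a vinyl group, an amino group, the hydroxyvinyl carbon C7 and the formally anionic carbon C3, which is drawn with a double bond to the cationic nitrogen N9. In the product `C=C/[C:2](N)=[C:3](/[C:7](=C)O)[NH2:9]` the hydroxyvinyl group stands on C3. C3-N9 drops to a single bond and C3-C2 rises to a double bond, and the formal charges are gone. The group on C7 thus shifts from one carbon to its neighbour, and the reacting atoms C2, C3 and C7 form a ring of three atoms at the transition state.

How high is the barrier to this shift, and what length of time does it stand for? On conventions, the level is ωB97M-V/def2-TZVP//B3LYP-D3(BJ)/def2-SVP in the gas phase and the energies are given in free energy (low modes after Grimme, 1 M), unless something else is named; a barrier is counted from the minimum at the reactant end of the path. The calculation finds a 27.8 kcal/mol barrier in free energy (low modes after Grimme, 1 M) above the minimum at the reactant end of the path at ωB97M-V/def2-TZVP//B3LYP-D3(BJ)/def2-SVP in the gas phase.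

Two derived quantities translate this figure. The rate constant is what transition state theory gives for such a barrier at one stated temperature, for the gas phase. The half-life is the time after which half of the starting molecules are left at that rate constant. For this shift the theory returns an Eyring rate constant of 2.8 x 10^-8 s-1 at 298.15 K (25 °C), from the free energy (low modes after Grimme, 1 M) barrier carried to that temperature. That constant yields a half-life of 287.8 d at 298.15 K (25 °C), from the free energy (low modes after Grimme, 1 M) barrier carried to that temperature. Such a time is measured in months. The same treatment gives a temperature of 92 °C at which the half-life comes to one hour. All three figures depend on the accuracy of the computed barrier.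

None of these times is sharper than the barrier behind it, and a barrier at this level may be off by 3 to 5 kcal/mol, which at room temperature is a factor of about 160 to 4,600 in rate.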